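The bonds we have to make in `CC/[CH:2]=[N+:7](/C)[CH2-:4].c1ccc([C:8]#[CH:9])nc1>>CC[C@H:2]1[N:7](C)[CH2:4][CH:9]=[C:8]1c1ccccn1` are C2-C8 and C4-C9, and a five-membered ring closes through N7. Nothing drawn there breaks outright: C2-N7 drops to a single bond, and C8-C9 drops to a double bond. That drawing carries the 2-pyridyl member, with `[CH:9]#[C:8]c1ccccn1` as the alkyne. Its twin, the methoxy member, takes `[CH:9]#[C:8]OC` and keeps the same partner, `[CH2-:4]/[N+:7](C)=[CH:2]\CC`. The one change we have made is the group on C8, and C8 is an atom of the new bond C2-C8. C9 carries a hydrogen in both members.

So we have two things to ask. What does swapping that group do to the barrier? And what does each forming bond look like at the transition state? What follows is electronic energy at ωB97M-V/def2-TZVP on geometries from B3LYP-D3(BJ)/def2-SVP in the gas phase, with each barrier counted from the separated molecules, wherever nothing else is named. Taking the two members in turn, from the methoxy member to the 2-pyridyl member the barrier in electronic energy above the separated molecules at ωB97M-V/def2-TZVP//B3LYP-D3(BJ)/def2-SVP in the gas phase goes down by 2.8 kcal/mol, from 1.2 kcal/mol to -1.6 kcal/mol.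

Now we look at each transition state, beginning at the atom that carries the change. For the bond at C8, C2-C8 at the transition state of the methoxy member, 2.41 Å, is shorter than that bond at the transition state of the 2-pyridyl member, 2.72 Å. The next bond to ask about is the one at the other alkyne carbon, C4-C9. There, C4-C9 at the transition state of the methoxy member, 2.77 Å, is longer than that bond at the transition state of the 2-pyridyl member, 2.37 Å.

Distances are one thing, and the bonding that has developed is another. By bond order is meant the Wiberg bond order in the IAO basis, at B3LYP-D3(BJ)/def2-SVP. What share of their change have the two forming bonds made? Here, the mean share of their change in bond order that the two forming bonds have made at the transition state of the methoxy member, 15%, and that at the transition state of the 2-pyridyl member, 15%, are about the same. Along the path, the transition state is early in both members. How evenly are the two new bonds forming? The synchronicity at the transition state of the 2-pyridyl member, 0.63, is smaller than that at the transition state of the methoxy member, 0.89. At the transition state of the methoxy member, C2-C8 and C4-C9 are about equally far along.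

Where does each step end? Both paths finish in the five-membered ring, `CC[C@@H]1C(c2ccccn2)=CCN1C` and `CC[C@@H]1C(OC)=CCN1C`. For these two products, the reaction energy in electronic energy between the separate, relaxed molecules of the two sides at ωB97M-V/def2-TZVP//B3LYP-D3(BJ)/def2-SVP in the gas phase for the methoxy member, -97.5 kcal/mol, is lower than that for the 2-pyridyl member, -89.6 kcal/mol.

Does the barrier go along with the C2-C8 distance at the transition state in this pair?

In this pair the lower barrier in electronic energy above the separated molecules at ωB97M-V/def2-TZVP//B3LYP-D3(BJ)/def2-SVP in the gas phase goes with the longer C2-C8 distance at the transition state.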